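`N#CC[C:8]#[N+:4][S-:7].C[C:1](c1cccnc1)=[CH2:9]`

Bonds to make: C8-C9 and S7-C1, both new. C9-C1 drops to a single bond, and C8-N4 is drawn triple in the reactant and double in the product. C8 and S7 are the two ends of the chain C8, N4, S7; C1 and C9 are the two ends of the alkene. The drawn product holds a five-membered ring with sulfur and nitrogen bonded to each other. Written out, that is `N#CC[C:8]#[N+:4][S-:7].C[C:1](c1cccnc1)=[CH2:9]>>C[C@:1]1(c2cccnc2)[S:7][N:4]=[C:8](CC#N)[CH2:9]1` for the cyanomethyl member and `C[C:8]#[N+:4][S-:7].C[C:1](c1cccnc1)=[CH2:9]>>C[C:8]1=[N:4][S:7][C@:1](C)(c2cccnc2)[CH2:9]1` for the methyl member.

The alkene `[CH2:9]=[C:1](C)c1cccnc1` is the same in both. What varies is the group on C8: a cyanomethyl group in `N#CC[C:8]#[N+:4][S-:7]`, a methyl group in `C[C:8]#[N+:4][S-:7]`. C8 is a reacting atom, one that gains a bond in C8-C9. The cyano group stands on the methylene carbon attached to C8, outside the new ring.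

Open questions for me: what does the swap do to the barrier? How far have C8-C9 and S7-C1 come at each transition state? What charge sits on C8 there? Where does each reaction end?

Barrier first. Energies are given in electronic energy at ωB97M-V/def2-TZVP//B3LYP-D3(BJ)/def2-SVP in the gas phase, unless something else is named, and a barrier is counted from the separated molecules. For the swap itself, going from the methyl member to the cyanomethyl member lowers the barrier in electronic energy above the separated molecules at ωB97M-V/def2-TZVP//B3LYP-D3(BJ)/def2-SVP in the gas phase by 3.8 kcal/mol, from 9.9 kcal/mol to 6.1 kcal/mol.

Now the two saddle points. Charges are IAO charges and bond orders are Wiberg bond orders in the IAO basis, at B3LYP-D3(BJ)/def2-SVP. Looking at where they sit on the path, the transition state is early in both members. The bond to check is C8-C9, on the carbon with the changed group, then S7-C1 at the other end of the chain, then the atoms they join. Going through those bonds and atoms, the two members are about the same in the mean share of their change in bond order that the two forming bonds have made, the charge on S7, the charge on C9, the charge on C1 and the synchronicity, all at the transition state.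

That leaves C8 itself to set side by side. The calculation puts a charge of 0.10 e on C8 at the transition state of the cyanomethyl member next to a charge of 0.12 e on C8 at the transition state of the methyl member.

Where does each reaction end, once the ring is closed? The reaction energy in electronic energy between the separate, relaxed molecules of the two sides at ωB97M-V/def2-TZVP//B3LYP-D3(BJ)/def2-SVP in the gas phase for the methyl member, -48.0 kcal/mol, is higher than that for the cyanomethyl member, -55.8 kcal/mol.

And the two barriers from the method that made the geometries? The barrier in electronic energy above the separated molecules at B3LYP-D3(BJ)/def2-SVP in the gas phase for the cyanomethyl member, -0.2 kcal/mol, is lower than that for the methyl member, 3.7 kcal/mol.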